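`CC(C)/[CH:7]=[CH:3]/[N+](=O)[O-].C[C:6](=[O:8])[O:9][OH:10]>>CC(C)[C@H:7]1[C@H:3]([N+](=O)[O-])[O:10]1.C[C:6]([OH:8])=[O:9]`

`CC(C)/[CH:7]=[CH:3]/[N+](=O)[O-].FC(F)(F)[C:6](=[O:8])[O:9][OH:10]>>CC(C)[C@@H:7]1[C@@H:3]([N+](=O)[O-])[O:10]1.FC(F)(F)[C:6]([OH:8])=[O:9]`

Taken from left to right as drawn, the one reaction is an epoxidation of an alkene by a peracid (the Prilezhaev reaction) and so is the other.

The methyl member and the trifluoromethyl member have one alkene on their left-hand side: C7 carries an isopropyl group, C3 carries a nitro group, and a double bond joins C7 to C3. Its partner in each member is a peracid, in which C6 bears O8 by a double bond and O9 by a single bond, O9 is joined to O10, and O10 carries H10. The right-hand side of each member holds a carboxylic acid and an epoxide, a three-membered ring of two carbons and one oxygen. Reading the two sides against each other gives the changes, alike for both members. C7-O10 and C3-O10 form and close the ring, and H10-O8 forms. O10-O9 and O10-H10 break. C7-C3 drops to a single bond, C6-O8 drops to a single bond, and O9-C6 rises to a double bond. The one group changed from member to member is the group on C6: a methyl group in the methyl member, a trifluoromethyl group in the trifluoromethyl member. On both sides it sits on C6, an atom whose bonds change. O10 lies further off on the left-hand side, and on the right-hand side the epoxide that holds O10, C7 and C3 is a separate molecule from the one bearing the group.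

Reaction energies are ranked with their signs, the more negative being the lower, and not ranked at 1.0 kcal/mol or less apart; either member's reaction energy is a difference between the separate, relaxed molecules of the two sides: right-hand side less left-hand side; structures are not part of the comparison: reactants and products are the gas-phase ones in both media; the level B3LYP-D3(BJ)/def2-SVP and electronic energy are common to the four reaction energies. For the reaction energy in the gas phase the calculation returns -48.1 kcal/mol for the methyl member and -51.7 kcal/mol for the trifluoromethyl member; the trifluoromethyl member's reaction energy is the lower of the two, by 3.6 kcal/mol. Taken in a conductor-like polarizable continuum model of toluene, the reaction energy is -49.0 kcal/mol in the methyl member's case and -53.2 kcal/mol in the trifluoromethyl member's; the two differ by 4.2 kcal/mol, with the trifluoromethyl member the lower. Subtracting the methyl member's reaction energy from the trifluoromethyl member's gives the energy of a formal exchange: the trifluoromethyl member's reaction forwards, the methyl member's backwards. Putting the conductor-like model of toluene in place of the gas phase shifts the methyl member's reaction energy by -0.9 kcal/mol and the trifluoromethyl member's by -1.5 kcal/mol; that takes the difference from -3.6 kcal/mol to -4.2 kcal/mol: a change of 0.6 kcal/mol. From 412 reactions of this class 570 pairs were formed and counted: the median sizes are 1.5 kcal/mol for the shift of a reaction energy and 0.2 kcal/mol for the change of a difference; in eight pairs out of ten the change stays at 0.5 kcal/mol or less; a lower member is named in the gas phase in 314 pairs; in the conductor-like model of toluene that member stays lower in 302, gives way in none, and the call is too close in 12; this pair is part of that count. Given a further pair from this class, carry the difference in the gas phase over unchanged; eight times out of ten the difference in the conductor-like model of toluene lies within 0.5 kcal/mol of that; of the 314 ranked pairs the ranking survives in 302; single reaction energies are shifted at least twice as much, 1.5 kcal/mol against 0.2 kcal/mol in the median; the counts compare one setting with the other and give no verdict on the continuum model. This pair's own difference changes by 0.6 kcal/mol between the two settings, outside the rule's 0.5 kcal/mol; and the trifluoromethyl member keeps the lower reaction energy from the gas phase to the conductor-like model of toluene.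

How often such an estimate holds was counted on some computed cases of the class; for further cases it may hold less often.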